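The alkyne `COC(=O)OC(C)(C)[C:9]#[CH:5]` has a terminal triple bond: C5 bears one hydrogen, and C9 bears a carbon that carries two methyl groups and an oxygen. That oxygen belongs to a methyl carbonate group, whose carbonyl carbon also bears a methoxy group. The borane `C1CO[BH:8]O1` has its boron, B8, in a five-membered ring with two oxygens and two methylene carbons; B8 bears both ring oxygens and H8, and each oxygen is joined to one of the methylene carbons, which are bonded to each other. The product as drawn is `COC(=O)OC(C)(C)/[CH:9]=[CH:5]/[B:8]1OCCO1`. As drawn, from left to right, this step is a hydroboration of an alkyne by a free monomeric borane, boron and hydrogen adding to one side over four centres. Two bonds form and one breaks. On the terminal carbon of the alkyne, C5-B8 forms, joining boron to C5. On the internal carbon, C9-H8 forms, and B8-H8 breaks, which takes H8 from boron to C9. C5-C9, a triple bond in the alkyne, is a double bond in the product. C5 now bears B8 and its one hydrogen, C9 bears the former H8 and the carbon with the two methyl groups, and B8 bears C5 in place of H8. As drawn, B8 and the carbon with the two methyl groups stand on opposite sides of C5-C9, which puts H8 on the same side as B8. Gas phase, electronic energies, barriers from the separated molecules; the geometries come from B3LYP-D3(BJ)/def2-SVP. At B3LYP/def2-SVP this step's barrier is 35.7 kcal/mol, at B3LYP-D3(BJ)/def2-SVP 29.4 kcal/mol: a move by -6.3 kcal/mol. In its class the 126 steps computed alike have a median move of -6.3 kcal/mol; between -8.4 kcal/mol and -5.3 kcal/mol fall eight of ten moves: this step lies inside that span. The class's median added to the barrier at B3LYP/def2-SVP estimates the barrier at B3LYP-D3(BJ)/def2-SVP for a next step computed alike, 2.1 kcal/mol being the allowance: for eight of ten or more of the counted steps the allowance was enough. Left as they are, this step's two barriers are 6.3 kcal/mol apart; adding the median gives 29.4 kcal/mol and leaves 0.0 kcal/mol: within the allowance. This step is one of the 126 steps counted.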